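Read as drawn, `O=[C:9]1[CH:2]=[C:1](c2ccoc2)[C@@H:3]1F>>O=[C:9]=[CH:2]/[C:1](c1ccoc1)=[CH:3]\F` has a fluorine and a hydrogen on C3, a furan ring on C1, a hydrogen on C2 and a carbonyl oxygen on C9. As drawn, from left to right, this step is an electrocyclic ring opening of a cyclobutenone to a vinylketene. In the reactant, C9, C2, C1 and C3 make up a four-membered ring. C9 is the carbonyl carbon of that ring, bonded to C2 and C3 as well as to its oxygen. C2 and C1 share the ring's carbon-carbon double bond, and C2 carries a single hydrogen. C1 is the substituted end of that double bond: it bears no hydrogen, and the furan ring joins it through a carbon that is not bonded to the furan oxygen. C3 is the saturated carbon of the ring. It lies between C1 and C9, and with its fluorine, its hydrogen and these two ring neighbours it is a stereocentre, drawn with a defined configuration. The fluorine therefore sits on the carbon next to the carbonyl carbon on one side and next to the furan-bearing carbon on the other. The furan ring takes no part in the bond changes as drawn, and neither does the bond to fluorine. One bond breaks: C9-C3. Three other bonds change their order, all among the same four carbons. C9-C2 rises to a double bond, C1-C3 rises to a double bond, and C2-C1 drops to a single bond. New in `O=[C:9]=[CH:2]/[C:1](=[CH:3]\F)c1ccoc1` is the ketene unit, with C9 bearing its oxygen and C2 through two double bonds, and the alkene carbon C3, which bears the fluorine and a hydrogen and is doubly bonded to C1, the carbon that keeps the furan ring. Gas phase, electronic energies, barriers from the reactant at its lowest located minimum; the geometries come from B3LYP-D3(BJ)/def2-SVP. From M06-2X/def2-TZVP to ωB97M-V/def2-TZVP this step's barrier goes from 37.3 kcal/mol to 38.0 kcal/mol: by +0.7 kcal/mol. That move has a median of +0.8 kcal/mol in its class (578 steps computed alike) and runs from +0.4 kcal/mol to +1.2 kcal/mol in eight of ten: this step lies inside that span. The barrier at M06-2X/def2-TZVP with the class's median added came within 0.4 kcal/mol of the barrier at ωB97M-V/def2-TZVP in eight of ten or more of these steps: allow for as much on a next step of the class. On this step itself 37.3 kcal/mol with the median added gives 38.1 kcal/mol, 0.1 kcal/mol from the 38.0 kcal/mol at ωB97M-V/def2-TZVP: within that allowance.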